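The reactant is one short chain that carries a ketone and a carboxylic acid group, and the reaction is drawn as `C[C:3](C[C@@H:2](C)[C:4](=O)O)=[O:7]>>C[C@:3]1([O:7][C:4](=O)O)C[C@H:2]1C`.

The class of this step gathers steps that start from one molecule, drawn from two public data sets and recomputed alike, in each of which, as here, a carbon-carbon bond forms, a carbon-oxygen bond forms, a carbon-carbon bond breaks and a carbon-oxygen double bond becomes a single bond. Membership goes by the changing bonds and by which of them share an atom, not by what else the molecule bears; the largest member has 10 non-hydrogen atoms.

What stands at each reacting atom of `C[C:3](=[O:7])C[C@@H:2](C)[C:4](=O)O`? C3 is the ketone carbon: it bears a methyl group, the double bond to O7, and a methylene group that links it to C2. C2 is a stereocentre with one hydrogen, a methyl group, that methylene group and C4. C4 is the carboxyl carbon, with its carbonyl oxygen and its hydroxyl group.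

Which bonds change, and between which atoms? The C2-C4 bond breaks, which takes the carboxyl carbon off the chain. The C2-C3 bond forms between the two chain carbons that flank the methylene group. The C4-O7 bond forms, and C3-O7 drops to a single bond.

What is new in the product `C[C@@H:2]1C[C@:3]1(C)[O:7][C:4](=O)O`? It holds a new three-membered carbon ring, with the methylene group as its third member. C3 now bears a methyl group and O7, and O7 links that ring carbon to C4 as a monoester of carbonic acid. C2 now has its ring bond to C3 in place of C4.

The geometries come from B3LYP-D3(BJ)/def2-SVP; the barriers, electronic energies in the gas phase, count from the minimum at the reactant end of the path.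

This step's barrier reads 89.8 kcal/mol at B3LYP-D3(BJ)/def2-SVP and 87.8 kcal/mol at ωB97M-V/def2-TZVP, a move by -2.0 kcal/mol. In its class, 119 steps computed alike, the same change comes to -0.3 kcal/mol in the median and to between -3.0 kcal/mol and +3.2 kcal/mol in eight of ten: this step lies inside that span. A small median move, -0.3 kcal/mol: the allowance is what to mind; the barrier at ωB97M-V/def2-TZVP of a next step computed alike is estimated by its barrier at B3LYP-D3(BJ)/def2-SVP with the class's median added, give or take 3.5 kcal/mol: of the steps counted, eight of ten or more bear that out. If nothing is added, this step's barrier at B3LYP-D3(BJ)/def2-SVP is 2.0 kcal/mol off the one at ωB97M-V/def2-TZVP; once the median is added the distance is 1.7 kcal/mol (the sum: 89.5 kcal/mol): within the allowance. This step is one of the 119 steps counted.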